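I start with what is drawn. One molecule is `[CH:2]#[N+:3][NH-:5]`. C2 carries a single hydrogen, N3 sits in the middle, and N5 carries a hydrogen. C2 and N5 are the two ends of this small molecule. The other molecule is `C1CC[C:1](C2CC2)=[CH:6]C1`. A six-membered ring holds the double bond C1-C6. C1 carries the cyclopropyl group and one ring carbon. C6 carries one hydrogen and one ring carbon. The two ends of the double bond differ, and the two ends of the small molecule differ, so there are two ways to join them.

Which bonds form? On one way, C2-C1 and N5-C6 form: `[CH:2]#[N+:3][NH-:5].C1CC[C:1](C2CC2)=[CH:6]C1>>C1CC[C@:1]2(C3CC3)[CH:2]=[N:3][NH:5][C@@H:6]2C1`. This is the cyclopropyl-bearing carbon at carbon path. On the other way, C2-C6 and N5-C1 form: `[CH:2]#[N+:3][NH-:5].C1CC[C:1](C2CC2)=[CH:6]C1>>C1CC[C@:1]2(C3CC3)[NH:5][N:3]=[CH:2][C@@H:6]2C1`. This is the cyclopropyl-bearing carbon at nitrogen path. Each way closes a new five-membered ring on the six-membered one, and in each C1-C6 drops to a single bond and C2-N3 drops from a triple to a double bond. The cyclopropyl group stays on C1 throughout. I keep both ways open.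

The forecaster reasoned that the carbon end would carry the larger frontier coefficient. It reasoned that the bond from C2 would form earlier. The forecaster thought that the cyclopropyl group would act as a strong donor to the double bond, and that C6 would be the exposed end. It judged that C1 would develop cationic character that the cyclopropyl group would stabilise. The forecaster expected that C2-C6 would be the advanced bond and that N5 would close onto C1 later. The forecaster argued that the opposite pairing would work against the polarisation and would leave positive character on C6 with no stabilising group. The forecaster argued that N5 would tolerate the substituted C1 better than C2 would. The forecaster expected that the cyclopropyl-bearing carbon at nitrogen path would have the lower barrier.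

What follows is electronic energy at ωB97M-V/def2-TZVP on geometries from B3LYP-D3(BJ)/def2-SVP in the gas phase, with each barrier counted from the separated molecules, wherever nothing else is named. As for the two barriers, the blind forecast that the cyclopropyl-bearing carbon at nitrogen path would have the lower barrier does not hold: the barrier in electronic energy above the separated molecules at ωB97M-V/def2-TZVP//B3LYP-D3(BJ)/def2-SVP in the gas phase on the cyclopropyl-bearing carbon at nitrogen path, 11.0 kcal/mol, and that on the cyclopropyl-bearing carbon at carbon path, 11.8 kcal/mol, are about the same.

I go to the saddle points now. How much of each bond change has happened there? The bond orders are of Wiberg's kind, in the IAO basis and the charges are IAO charges, at B3LYP-D3(BJ)/def2-SVP. C2-C1 has made 30% of its change in bond order at the transition state of the cyclopropyl-bearing carbon at carbon path, and N5-C6 has made 23% of its change in bond order. The rival saddle point has its own pair: C2-C6 has made 32% of its change in bond order at the transition state of the cyclopropyl-bearing carbon at nitrogen path, and N5-C1 has made 19% of its change in bond order. The transition state is early in both paths.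

Next I check the reacting atoms one at a time. At C2 I set the two paths side by side: the charge on C2 at the transition state of the cyclopropyl-bearing carbon at nitrogen path, -0.15 e, and that at the transition state of the cyclopropyl-bearing carbon at carbon path, -0.14 e, are about the same. For the atom that bears the cyclopropyl group, the calculation has C1 with a charge of 0.00 e at the transition state of the cyclopropyl-bearing carbon at carbon path and C1 with a charge of 0.05 e at the transition state of the cyclopropyl-bearing carbon at nitrogen path. At the other ring atom I note C6 with a charge of -0.14 e at the transition state of the cyclopropyl-bearing carbon at carbon path and C6 with a charge of -0.16 e at the transition state of the cyclopropyl-bearing carbon at nitrogen path. The remaining reacting atom gives N5 with a charge of -0.38 e at the transition state of the cyclopropyl-bearing carbon at carbon path and N5 with a charge of -0.40 e at the transition state of the cyclopropyl-bearing carbon at nitrogen path.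

Back to the barriers, and I commit to the gap. The barrier in electronic energy above the separated molecules at ωB97M-V/def2-TZVP//B3LYP-D3(BJ)/def2-SVP in the gas phase of the cyclopropyl-bearing carbon at carbon path and that of the cyclopropyl-bearing carbon at nitrogen path lie 0.8 kcal/mol apart, which counts as about the same. The cyclopropyl-bearing carbon at nitrogen path and the cyclopropyl-bearing carbon at carbon path lie too close to name a winner.

What about the products? The reaction energy in electronic energy between the separate, relaxed molecules of the two sides at ωB97M-V/def2-TZVP//B3LYP-D3(BJ)/def2-SVP in the gas phase on the cyclopropyl-bearing carbon at nitrogen path, -66.9 kcal/mol, and that on the cyclopropyl-bearing carbon at carbon path, -66.6 kcal/mol, are about the same.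

One check remains, on the energies from the geometry calculation itself: the barrier in electronic energy above the separated molecules at B3LYP-D3(BJ)/def2-SVP in the gas phase on the cyclopropyl-bearing carbon at nitrogen path, 7.2 kcal/mol, and that on the cyclopropyl-bearing carbon at carbon path, 7.8 kcal/mol, are about the same.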